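Which bonds have to be made and broken in `C[C:2](=[O:8])[N-:9][N+:6]#[C:3]c1ccco1>>C[c:2]1[o:8][c:3](-c2ccco2)[n:6][n:9]1`? As drawn, from left to right, this step is a ring closure of an N-acyl nitrile imine to a 1,3,4-oxadiazole.

The one bond to make is C3-O8. Nothing has to be broken outright, as every bonded pair of atoms in the reactant is still bonded in the product.

What are the two molecules? The reactant is an open chain. A methyl group sits on the carbonyl carbon C2, whose oxygen is O8. N9 is joined to C2 and carries the formal negative charge, and N6 is joined to N9 and carries the formal positive charge. C3 ends the chain, triply bonded to N6 and bearing a furyl group. The product is a ring of five atoms, C2, O8, C3, N6 and N9, with no formal charge, the methyl group on C2 and the furyl group on C3.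

What becomes of the bonds beside the new one? C2-O8 drops to a single bond, and O8 then bridges C2 and C3. N9-C2 rises to a double bond. C3-N6 is a triple bond in the reactant and a double bond in the ring, written with alternating bonds.

Barriers are heights above the reactant at its lowest located minimum; all barriers rest on electronic energies from B3LYP-D3(BJ)/def2-SVP; the geometries are those optimised in the gas phase, and a solvent model enters by single-point energies on them. In the gas phase this step's barrier is 5.7 kcal/mol; in a conductor-like polarizable continuum model of acetonitrile it is 5.3 kcal/mol, a shift of -0.4 kcal/mol with the change of medium. With 134 steps of this class counted, the shifts centre on a median of +1.5 kcal/mol, with eight of ten inside +0.6 kcal/mol to +1.9 kcal/mol; this step belongs to those counted and lies below that span. For a further step that belongs to this class, add 1.5 kcal/mol to its barrier in the gas phase to estimate the one in the conductor-like model of acetonitrile; the margin that goes with the estimate is 0.9 kcal/mol, the span's greatest distance from the median; no error of a continuum model is in that margin, only the spread of the shift; at 0.9 kcal/mol the margin is over half of the median's 1.5 kcal/mol: the rule says which way the barrier shifts rather than how far. Taking this step as the case, 5.7 kcal/mol plus 1.5 kcal/mol is 7.2 kcal/mol; in the conductor-like model of acetonitrile the calculation finds 5.3 kcal/mol; the two lie 1.9 kcal/mol apart, outside the margin; had nothing been added, only 0.4 kcal/mol would lie between the two: this step is served better without the rule.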